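`C/[CH:3]=[N+:6](/C)[O-:8].FC(F)(F)OC[C:1]#[CH:4]>>C[C@H:3]1[N:6](C)[O:8][C:1](COC(F)(F)F)=[CH:4]1`

`C/[CH:3]=[N+:6](/C)[O-:8].c1coc(C[C:1]#[CH:4])n1>>C[C@@H:3]1[N:6](C)[O:8][C:1](Cc2ncco2)=[CH:4]1`

Each of the two reactions drawn here, read from left to right, is a 1,3-dipolar cycloaddition of a nitrone to an alkyne.

The single change between the two structures lies on the methylene carbon of the alkyne: the trifluoromethoxy member carries a trifluoromethoxy group there, and the oxazol-2-yl member carries an oxazol-2-yl ring. The trifluoromethoxy group is joined to this methylene through its oxygen, the oxazol-2-yl ring through the ring carbon between the ring oxygen and the ring nitrogen. The methylene carbon is bonded to C1: the changed group sits next to an atom that gains a bond, and on neither reacting carbon itself. In both alkynes, C1 is the internal carbon of the triple bond and C4 is the terminal carbon, bearing a hydrogen. The nitrone is common to both members: C3 carries a methyl group and a hydrogen and is double-bonded to the positively charged N6, which carries a methyl group and the negatively charged O8. In both reactions two bonds form, C3-C4 and O8-C1. C3-N6 drops to a single bond, C4-C1 changes from a triple to a double bond, and no bond breaks as drawn. Each product is a neutral isoxazoline, a five-membered ring of C3, N6, O8, C1 and C4, with methyl groups on C3 and N6 and the methylene bearing the changed group on C1.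

No structure is optimised anew in the solvent model: the geometries are the gas-phase ones; electronic energy and the level B3LYP-D3(BJ)/def2-SVP apply to every barrier here; gaps of 1.0 kcal/mol or less are left uncalled; a barrier means, for both members, the height above the separated molecules. For the trifluoromethoxy member the barrier in the gas phase is 5.2 kcal/mol, for the oxazol-2-yl member it is 6.2 kcal/mol: the two lie 1.0 kcal/mol apart, too close to call. The trifluoromethoxy member's barrier stands at 7.7 kcal/mol and the oxazol-2-yl member's at 8.9 kcal/mol in a conductor-like polarizable continuum model of toluene; the trifluoromethoxy member's is the lower by 1.2 kcal/mol. The change from the gas phase to the conductor-like model of toluene moves the trifluoromethoxy member's barrier by +2.5 kcal/mol and the oxazol-2-yl member's by +2.7 kcal/mol; with its sign, as the oxazol-2-yl member's barrier less the trifluoromethoxy member's, the gap reads +1.0 kcal/mol and then +1.2 kcal/mol: a move of 0.2 kcal/mol. Across 334 counted pairs of 339 reactions in this class, a barrier's move has a median size of 2.2 kcal/mol, a gap's move one of 0.2 kcal/mol, and eight of ten gaps move by no more than 0.5 kcal/mol; of the 224 pairs whose gap is called in the gas phase, the order in the conductor-like model of toluene is the same in 210, the reverse in none and too close to call in 14; this pair is among those counted. For a further pair of this class, the estimate of the gap in the conductor-like model of toluene is the gap in the gas phase, to within 0.5 kcal/mol in eight cases of ten; a barrier by itself moves by 2.2 kcal/mol in the median, at least twice as far as a gap (0.2 kcal/mol); what is counted is what the change of medium does to a pair's gap, not the error of the continuum model. With 0.2 kcal/mol, the move of this pair's gap lies within the allowance of 0.5 kcal/mol; the order of the two is too close to call in the gas phase and called in the conductor-like model of toluene, with the trifluoromethoxy member the lower.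

How often such an estimate holds was counted on some computed cases of the class; for further cases it may hold less often.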